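A: We begin at the reactant end of the path, where no bond has started to change. The step as drawn is `O=[N+]([O-])[C@H]1[C@H](C(F)(F)F)[C@@H:9]2[CH:4]=[CH:6][C@H:3]1[N:8]=[N:2]2>>O=[N+]([O-])[C@H]1[C@H](C(F)(F)F)[CH:9]=[CH:4][CH:6]=[CH:3]1.[N:8]#[N:2]`.

B: Walk me through the left side, atom by atom.

A: Six carbons form a ring. One of them bears a nitro group, and its neighbour bears a trifluoromethyl group. C3 is joined to the carbon with the nitro group, C9 to the carbon with the trifluoromethyl group, and C4 and C6 link C9 to C3, with a double bond between C4 and C6. N8 and N2, joined to each other by a double bond, bridge this ring: N8 is bonded to C3 and N2 to C9. The bridge makes a second ring of six atoms, namely C9, C4, C6, C3, N8 and N2.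

B: Now the right side.

A: The ring of six carbons stays, and N8 and N2 stand apart as a molecule of their own, with a triple bond between them. So C3-N8 and N2-C9 break. The carbon ring is drawn with double bonds at C9-C4 and C3-C6, and C4-C6 is drawn single. The nitro group and the trifluoromethyl group stay on their carbons.

B: So C3 and C9 each lose one nitrogen. What is the name of the step?

A: The step drawn here, read from left to right, is a retro-Diels-Alder loss of dinitrogen from the bicyclic adduct of an azine and an alkene.

B: Before we walk the path, name the terms for its numbers.

A: The setting, unless another is named: electronic energy, B3LYP-D3(BJ)/def2-SVP, the gas phase; a barrier is measured from the minimum at the reactant end of the path. By bond order is meant the Wiberg bond order in the IAO basis, by charge the IAO charge.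

B: Where does the transition state lie?

A: The transition state comes at 23% of the stretch of the path in which the bonds change.

B: Which distances go with that point?

A: Look to C3-N8 and N2-C9: once 23% of the stretch of the path in which the bonds change lies behind, the electronic energy at B3LYP-D3(BJ)/def2-SVP in the gas phase has come to 5.5 kcal/mol above the minimum at the reactant end of the path; C3-N8 measures 1.81 Å (bond order 0.60), N2-C9 measures 1.81 Å (0.61).

B: Is that transition state early or late?

A: Early or late is judged here by the bond orders: on average the two breaking bonds have come 34% of their way at the transition state (early under 40%, late over 60%), which makes it early; the place on the way, in per cent of the stretch, is a second measure.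

B: How high is the barrier?

A: The climb comes out as a 5.5 kcal/mol barrier at B3LYP-D3(BJ)/def2-SVP in the gas phase, in electronic energy, above the minimum at the reactant end of the path. Beside it stands an 8.7 kcal/mol barrier at ωB97M-V/def2-TZVP//B3LYP-D3(BJ)/def2-SVP in the gas phase, in electronic energy, above the minimum at the reactant end of the path.

B: Do C3-N8 and N2-C9 change one after the other, or together?

A: Along the path C3-N8 and N2-C9 change together.

B: At what place is each of the two half changed?

A: C3-N8 is half changed at 33% of the stretch of the path in which the bonds change, and N2-C9 is half changed at 34% of that stretch.

B: Carry on along the path, with those two bonds in view.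

A: Once more to C3-N8 and N2-C9: once 49% of the stretch of the path in which the bonds change lies behind, the electronic energy at B3LYP-D3(BJ)/def2-SVP in the gas phase has come to 3.4 kcal/mol below the minimum at the reactant end of the path; C3-N8 measures 2.07 Å (bond order 0.27), N2-C9 measures 2.05 Å (0.28). The point at 49% of that stretch is not the path's end: its energy stands 36.7 kcal/mol above the minimum at the product end of the path. The calculation finds a -40.1 kcal/mol reaction energy at B3LYP-D3(BJ)/def2-SVP in the gas phase, in electronic energy, between the minima at the two ends of the path.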